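A forecaster was shown the structures of one step, `FC(F)(F)[C:5]([CH:4]=[CH2:3])=[O:1].CCS[CH:6]=[CH2:8]>>CCS[C@@H:6]1[O:1][C:5](C(F)(F)F)=[CH:4][CH2:3][CH2:8]1`, along with the bonds that change in it, the level and the medium. Of the calculation's numbers it saw none. The step drawn here, read from left to right, is a hetero-Diels-Alder reaction of a heterodiene with an alkene. Partner A is `[CH2:3]=[CH:4][C:5](=[O:1])C(F)(F)F`, which bears O1, C3, C4 and C5, and partner B is `[CH2:8]=[CH:6]SCC`, which bears C6 and C8.

The drawing itself gives a fair amount. C5 carries the trifluoromethyl group and C6 the ethylthio group. Two bonds form, C3-C8 and O1-C6, and they close a six-membered ring in the product. C5-O1 drops to a single bond, C3-C4 drops to a single bond, C8-C6 drops to a single bond, and C4-C5 rises to a double bond. The drawing gives no barrier, no distance at the saddle point and no position on the path. Those three things have to be reasoned toward, and then checked.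

The forecaster reasoned that the trifluoromethyl group would pull electron density out of partner A and lower its acceptor orbital. It reasoned that the sulfur lone pair would raise the donor orbital of partner B. The forecaster thought the two partners would be well matched. It expected C3-C8 to be the tighter contact at the saddle point, and it expected O1-C6 to be a long, loosely formed one. The forecaster judged that the transition state should lie early on the path. It assumed that the electronic barrier would be small for such a pair, and that joining two molecules would add an entropic cost on top. The forecaster inferred its free energy barrier from those two terms.

So what has to be known, one item at a time? How far apart are C3 and C8 at the saddle point? The optimised structure has a C3-C8 distance of 1.99 Å at the transition state. The forecast of 2.12 Å for C3-C8 turned out 0.13 Å too long, which counts as a hit. And the other contact? The same structure has an O1-C6 distance of 2.51 Å. The forecast of 2.70 Å for O1-C6 turned out 0.19 Å too long. For scale, the path ends with a C3-C8 distance of 1.53 Å at the product end of the path and an O1-C6 distance of 1.42 Å.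

A distance says nothing yet about how much bond exists at that point, and that has to be asked separately. Here, bond orders are Wiberg bond orders in the IAO basis and charges are IAO charges, at B3LYP-D3(BJ)/def2-SVP. The saddle point carries a C3-C8 bond order of 0.50 at the transition state and an O1-C6 bond order of 0.14. What about the bonds of the old framework? Within partner A stand a C5-O1 bond order of 1.55, a C3-C4 bond order of 1.38 and a C4-C5 bond order of 1.32. Partner B contributes a C8-C6 bond order of 1.44.

How far has each new bond come on its own scale? C3-C8 has made 49% of its change in bond order, while O1-C6 has made 15% of its change in bond order. On average the two forming bonds stand at 32% of their change in bond order. The blind forecast that the transition state would be early holds: the saddle point is early.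

What has passed between the two molecules by then? Partner B has given up 0.29 e of charge at the transition state, and partner A has taken up 0.29 e of charge at the transition state.

The energies remain, and they need a convention stated plainly: unless something else is named, barriers are counted from the separated molecules and given in free energy (harmonic, 1 M), in the gas phase, at ωB97X-D/def2-SVP//B3LYP-D3(BJ)/def2-SVP. The transition state computed for this step is the exo one. The step as a whole comes with a -24.5 kcal/mol reaction energy in free energy (harmonic, 1 M) between the separate, relaxed molecules of the two sides at ωB97X-D/def2-SVP//B3LYP-D3(BJ)/def2-SVP in the gas phase. Does a continuum medium move the saddle point's height? The barrier, counted from the separated molecules, moves by 0.2 kcal/mol on the way from the gas phase into the SMD (solvation model based on density) continuum model of acetonitrile, at B3LYP-D3(BJ)/def2-SVP, in electronic energy: the two values count as about the same. For the other medium, the barrier, counted from the separated molecules, moves by 0.2 kcal/mol on the way from the gas phase into the SMD (solvation model based on density) continuum model of toluene, at B3LYP-D3(BJ)/def2-SVP, in electronic energy: the two values count as about the same. One question is left, the height of the climb, and a single functional is a thin basis for answering it. On the geometries optimised at B3LYP-D3(BJ)/def2-SVP, the saddle point's and those of the minima on both sides, the barrier in free energy (harmonic, 1 M) above the separated molecules in the gas phase comes to 18.0 kcal/mol at B3LYP-D3(BJ)/def2-SVP, 24.7 kcal/mol at M06-2X/def2-TZVP, 18.8 kcal/mol at PBE0-D3(BJ)/def2-TZVP, 26.1 kcal/mol at ωB97M-V/def2-TZVP and 23.2 kcal/mol at ωB97X-D/def2-SVP. The blind forecast of 20.0 kcal/mol for the barrier in free energy (harmonic, 1 M) above the separated molecules at ωB97X-D/def2-SVP//B3LYP-D3(BJ)/def2-SVP in the gas phase turned out 3.2 kcal/mol too low. For steps of this kind the more reliable ωB97M-V/def2-TZVP puts the reaction energy about 5 kcal/mol higher than ωB97X-D/def2-SVP does, which would make it about -20 kcal/mol in free energy for this step.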